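Two reactions for these notes: the methoxymethyl member, `C[N+:9](=[CH2:2])[N-:6]C(=O)C(F)(F)F.COC[CH:8]=[CH2:5]>>COC[C@@H:8]1[CH2:2][N:9](C)[N:6](C(=O)C(F)(F)F)[CH2:5]1`, and the methoxycarbonyl member, `C[N+:9](=[CH2:2])[N-:6]C(=O)C(F)(F)F.COC(=O)[CH:8]=[CH2:5]>>COC(=O)[C@H:8]1[CH2:2][N:9](C)[N:6](C(=O)C(F)(F)F)[CH2:5]1`. The two reactions shown share their class: either one, taken from left to right as drawn, is a 1,3-dipolar cycloaddition of an azomethine imine to an alkene.

One thing differs between the two drawings: the group on C8, which is methoxymethyl in the methoxymethyl member and methoxycarbonyl in the methoxycarbonyl member. Each left-hand side is two separate molecules. One is the azomethine imine, the same in both: C2 is a methylene end doubly bonded to N9, N9 carries a methyl group and a formal positive charge, and N9 is bonded to N6, which carries the trifluoroacetyl group and a formal negative charge. The other is the alkene, with a double bond C8-C5 and C5 as its methylene end. Each right-hand side is one molecule with a five-membered ring of C2, N9, N6, C5 and C8, and neither nitrogen carries a formal charge. For both members, two bonds are new on the right-hand side: C2-C8 forms and N6-C5 forms. C2-N9 drops to a single bond, and C8-C5 drops to a single bond. The varied group therefore stands directly on an atom whose bonds change. On the left-hand side, C8 is an alkene carbon; on the right-hand side, it is a ring atom bonded to C2 and C5. The group is attached through its methylene carbon in the methoxymethyl member and through its carbonyl carbon in the methoxycarbonyl member.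

Neither the kind of energy nor the level changes: each number is an electronic reaction energy at B3LYP-D3(BJ)/def2-SVP; a difference of 1.0 kcal/mol or less is too close to call; above that, the lower reaction energy is the more negative or less positive one; in the solvent model no structure is relaxed again: reactants and products stand as optimised in the gas phase; either member's reaction energy is a difference between the separate, relaxed molecules of the two sides: right-hand side less left-hand side. Taken in the gas phase, the reaction energy is -46.8 kcal/mol in the methoxymethyl member's case and -45.2 kcal/mol in the methoxycarbonyl member's: a difference of 1.6 kcal/mol, and the methoxymethyl member lies lower. The methoxymethyl member has a reaction energy of -41.5 kcal/mol in a conductor-like polarizable continuum model of acetonitrile, the methoxycarbonyl member one of -40.4 kcal/mol; the methoxymethyl member's reaction energy is the lower of the two, by 1.1 kcal/mol. Subtracting the methoxymethyl member's reaction energy from the methoxycarbonyl member's gives the energy of a formal exchange: the methoxycarbonyl member's reaction forwards, the methoxymethyl member's backwards. Between the gas phase and the conductor-like model of acetonitrile the shifts in reaction energy are +5.3 kcal/mol for the methoxymethyl member, +4.8 kcal/mol for the methoxycarbonyl member; the difference was +1.6 kcal/mol and becomes +1.1 kcal/mol: a change of 0.5 kcal/mol. From 303 reactions of this class 288 pairs were formed and counted: one reaction energy shifts by 5.5 kcal/mol and a pair's difference by 0.8 kcal/mol (median sizes); in eight pairs out of ten the difference changes by 1.6 kcal/mol at most; a lower member can be named in the gas phase in 200 pairs: in the conductor-like model of acetonitrile the same member is lower in 165, the other in 3, and the call is too close in 32; this pair is one of the pairs counted for the class. Looking ahead to the next pair of this class, the difference in the gas phase serves as the estimate in the conductor-like model of acetonitrile, to within 1.6 kcal/mol eight times out of ten; of the 200 ranked pairs the ranking survives in 165; one reaction energy alone shifts by 5.5 kcal/mol in the median, at least double the 0.8 kcal/mol of a difference; whether the continuum model is right in itself, these counts do not say. Carried over unchanged, this pair's difference would be off by 0.5 kcal/mol, within the 1.6 kcal/mol allowed; the ranking is the same both times: the methoxymethyl member lies lower in the gas phase and in the conductor-like model of acetonitrile.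

How often such an estimate holds was counted on some computed cases of the class; for further cases it may hold less often.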